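Faced with `C=[CH:8][CH:3](C)[OH:4].O=[C:5]=[NH:7]>>C[CH:3]=[O:4].C=[CH:8][C:5](=O)[NH2:7]`, the forecaster mistakenly thought of a retro-ene fragmentation; the step is really a transfer of a vinyl group and a hydrogen from one molecule to the other. Partner A is `C=[CH:8][CH:3](C)[OH:4]`, which bears C3, O4, C8 and H4, and partner B is `[NH:7]=[C:5]=O`, which bears C5 and N7. We read the ring off the board: C3, C8, C5, N7, H4 and O4 are the six reacting atoms. C5-C8 and N7-H4 form, and C3-C8 and O4-H4 break. C3 carries the methyl group and O4, C8 is the inner carbon of the vinyl group, and C5 sits between N7 and an oxygen.

Let us walk through the forecaster's thinking on the height of the climb. The forecaster reasoned that a strong carbon-carbon sigma bond would have to break before the new carbon-oxygen double bond was complete. It expected that to be costly. The forecaster reasoned that C5 would be strongly electrophilic because it carried two heteroatoms. It reasoned that C8 could begin to bond to C5 as C3-C8 weakened. The forecaster judged the amide and aldehyde pair to be more stable than the cumulene and alcohol pair. Both points should lower the barrier relative to a plain alkene acceptor. The forecaster concluded with a single figure for that barrier.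

Then the shape. The forecaster pictured carbon-carbon bond making and breaking roughly midway. It expected C3-C8 to be clearly stretched at the transition state. It expected the hydrogen transfer to lag somewhat, with O4-H4 only modestly elongated. The forecaster concluded that a partly broken sigma bond and an exothermic drive would put the transition state centrally on the path.

Now we turn to the calculation and ask how high the climb is. One convention goes on the board before any height: barriers are counted from the separated molecules; unless something else is named they are given in electronic energy, in the gas phase, at ωB97M-V/def2-TZVP//B3LYP-D3(BJ)/def2-SVP. The first figure we write down is a barrier in electronic energy above the separated molecules at B3LYP-D3(BJ)/def2-SVP in the gas phase that comes to 41.0 kcal/mol. Next to it we write a barrier in electronic energy above the separated molecules at ωB97M-V/def2-TZVP//B3LYP-D3(BJ)/def2-SVP in the gas phase that comes to 51.5 kcal/mol. The blind forecast of 36.0 kcal/mol for the barrier in electronic energy above the separated molecules at ωB97M-V/def2-TZVP//B3LYP-D3(BJ)/def2-SVP in the gas phase lies 15.5 kcal/mol under the calculated value. For the step as a whole, the calculation has a reaction energy of -3.8 kcal/mol in electronic energy between the separate, relaxed molecules of the two sides at ωB97M-V/def2-TZVP//B3LYP-D3(BJ)/def2-SVP in the gas phase.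

What does it cost to bend the two molecules into the saddle-point shape? The electronic distortion energy of partner B at B3LYP-D3(BJ)/def2-SVP in the gas phase, 46.5 kcal/mol, is smaller than that of partner A, 54.2 kcal/mol. Set against these stands an electronic interaction energy of -59.6 kcal/mol between the two distorted partners at the transition state at B3LYP-D3(BJ)/def2-SVP in the gas phase.

The saddle point itself has a single imaginary frequency of 1019i cm-1. Looking at what moves, of the stretching of the four forming and breaking bonds in the imaginary mode, N7-H4 makes up 54%, and of the stretching of the four forming and breaking bonds in the imaginary mode, O4-H4 makes up 41%.

Now the lengths. On the breaking carbon-carbon bond we begin with C3-C8 at 1.51 Å at the reactant end of the path and reach C3-C8 at 1.82 Å at the transition state. The forecast of 2.15 Å for C3-C8 is 0.33 Å longer than the calculated value. On the hydroxyl side we begin with O4-H4 at 0.97 Å at the reactant end of the path and reach O4-H4 at 1.14 Å at the transition state. The forecast of 1.10 Å for O4-H4 is 0.04 Å shorter than the calculated value and counts as a hit. The two forming bonds stand at C5-C8 at 1.70 Å and N7-H4 at 1.36 Å.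

For electrons and for progress we need a scale: bond orders are Wiberg bond orders in the IAO basis and charges are IAO charges, at B3LYP-D3(BJ)/def2-SVP. Across the ring, partner A has given up 0.28 e of charge at the transition state, and partner B has taken up 0.28 e of charge at the transition state.

How far has each bond come? On the carbon side, C5-C8 has made 67% of its change in bond order at the transition state, and C3-C8 has made 40% of its change in bond order. On the hydrogen side, O4-H4 has made 42% of its change in bond order, and N7-H4 has made 42% of its change in bond order. Walking along the path, along the path C5-C8 changes before C3-C8, and along the path O4-H4 and N7-H4 change together. Over the whole ring, the four forming and breaking bonds have made 48% of their change in bond order on average at the transition state. The blind forecast that the transition state would be central holds: the transition state is central.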